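The azide `Fc1c(F)c(F)c([N:2]=[N+:9]=[N-:6])c(F)c1F` has a pentafluorophenyl ring on N2: one ring carbon holds the nitrogen, and the other five each carry a fluorine. N9 stands in the middle of the nitrogen chain, and N6 stands bare at its end. The alkyne `c1cc([C:4]#[CH:5])co1` has a furan ring on C4, while C5 at the other end of the triple bond carries a hydrogen and nothing else. Each partner thus has one substituted end and one bare end. Two ends can meet two ends in two ways, so there is a fork.

In the substituted carbon at terminal nitrogen path, `Fc1c(F)c(F)c([N:2]=[N+:9]=[N-:6])c(F)c1F.c1cc([C:4]#[CH:5])co1>>Fc1c(F)c(F)c(-[n:2]2[n:9][n:6][c:4](-c3ccoc3)[cH:5]2)c(F)c1F`, N2-C5 and N6-C4 form. Its product `Fc1c(F)c(F)c(-[n:2]2[cH:5][c:4](-c3ccoc3)[n:6][n:9]2)c(F)c1F` has C5 between the atoms that carry the two rings. In the substituted carbon at substituted nitrogen path, `Fc1c(F)c(F)c([N:2]=[N+:9]=[N-:6])c(F)c1F.c1cc([C:4]#[CH:5])co1>>Fc1c(F)c(F)c(-[n:2]2[n:9][n:6][cH:5][c:4]2-c2ccoc2)c(F)c1F`, N2-C4 and N6-C5 form. Its product `Fc1c(F)c(F)c(-[n:2]2[n:9][n:6][cH:5][c:4]2-c2ccoc2)c(F)c1F` has the furan ring and the pentafluorophenyl ring on neighbouring atoms. Either way a new five-membered ring appears, made of three nitrogens and two carbons. In both products N2, N9 and N6 stay bonded in a row, C4 and C5 stay bonded to each other, and the hydrogen on C5 stays where it was. The reacting atoms are the same four in both paths, and the pairing alone tells the paths apart.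

Before any number, the question is which pairing the two rings would steer toward. The forecaster reasoned that the pentafluorophenyl group would lower the empty orbital of the azide. It expected the furan ring to act as a donor on the alkyne, and it reasoned that the filled orbital of the alkyne should meet the empty orbital of the azide. The forecaster thought that the large lobes of these orbitals would sit on C5 and, mistakenly, on N2 (the empty orbital of an azide has its larger lobe on the terminal nitrogen, here N6), and on that premise it thought that C5 and N2 should pair up. The other pairing would bring the furan ring beside the pentafluorophenyl ring and its ortho fluorines, and that approach should raise the barrier. The forecaster expected that the path forming N2-C5 and N6-C4 would have the lower barrier.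

Unless something else is named, an energy here is an electronic energy at ωB97M-V/def2-TZVP on geometries from B3LYP-D3(BJ)/def2-SVP in the gas phase and a barrier is counted from the separated molecules. The blind forecast that the substituted carbon at terminal nitrogen path would have the lower barrier does not hold: the barrier in electronic energy above the separated molecules at ωB97M-V/def2-TZVP//B3LYP-D3(BJ)/def2-SVP in the gas phase on the substituted carbon at substituted nitrogen path, 17.0 kcal/mol, and that on the substituted carbon at terminal nitrogen path, 18.0 kcal/mol, are about the same.

Between the two transition states, the barrier in electronic energy above the separated molecules at ωB97M-V/def2-TZVP//B3LYP-D3(BJ)/def2-SVP in the gas phase of the substituted carbon at terminal nitrogen path and that of the substituted carbon at substituted nitrogen path lie 1.0 kcal/mol apart, which counts as about the same. On these barriers, the substituted carbon at substituted nitrogen path and the substituted carbon at terminal nitrogen path lie too close to name a winner. At the product side of the two paths, the reaction energy in electronic energy between the separate, relaxed molecules of the two sides at ωB97M-V/def2-TZVP//B3LYP-D3(BJ)/def2-SVP in the gas phase on the substituted carbon at substituted nitrogen path, -71.1 kcal/mol, and that on the substituted carbon at terminal nitrogen path, -70.5 kcal/mol, are about the same.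

How far have the new bonds come at each transition state? Bond orders are Wiberg bond orders in the IAO basis, at B3LYP-D3(BJ)/def2-SVP. The transition state is early in both paths. Taking the substituted carbon at terminal nitrogen path, N2-C5 stands at 22% of its change in bond order at the transition state of the substituted carbon at terminal nitrogen path, and N6-C4 stands at 24% of its change in bond order. N6-C4 and N2-C5 are about equally far along at the transition state of the substituted carbon at terminal nitrogen path. Turning to the substituted carbon at substituted nitrogen path, N2-C4 stands at 17% of its change in bond order at the transition state of the substituted carbon at substituted nitrogen path, and N6-C5 stands at 27% of its change in bond order. Putting the two pairs of new bonds side by side, the mean share of their change in bond order that the two forming bonds have made at the transition state of the substituted carbon at substituted nitrogen path, 22%, and that at the transition state of the substituted carbon at terminal nitrogen path, 23%, are about the same.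

The next question is how evenly each pair of new bonds comes along. Here the synchronicity at the transition state of the substituted carbon at terminal nitrogen path, 0.95, is larger than that at the transition state of the substituted carbon at substituted nitrogen path, 0.77.

Beside all this stands the pair of barriers from the geometry optimisation, where the barrier in electronic energy above the separated molecules at B3LYP-D3(BJ)/def2-SVP in the gas phase on the substituted carbon at substituted nitrogen path, 10.6 kcal/mol, is lower than that on the substituted carbon at terminal nitrogen path, 11.8 kcal/mol.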